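`C[C@H](OC(C)(C)C)[CH:7]=[O+:6][BH3-:9]`

H9-C7 and B9-H9 are the two bonds at stake in `C[C@H](OC(C)(C)C)[CH:7]=[O+:6][BH3-:9]>>C[C@H](OC(C)(C)C)[CH2:7][O:6][BH2:9]`: H9-C7 forms, which places hydrogen (the former H9) on carbon C7, and B9-H9 breaks, which takes that hydrogen from boron B9. The reactant is the Lewis adduct of borane and an aldehyde. Its oxygen O6 is doubly bonded to the formyl carbon C7 and singly bonded to B9; as drawn, O6 carries a formal positive charge and B9 a formal negative charge. Boron B9 bears three hydrogens, H9 among them. C7 bears one hydrogen of its own and is bonded to a saturated carbon, a stereocentre that stands unlabelled in the drawing. That carbon bears a methyl group, a hydrogen and a tert-butoxy group, whose ether oxygen is the one oxygen in the molecule besides O6. In the same step C7-O6 drops to a single bond. The product is a neutral alkoxyborane: C7 now bears two hydrogens, O6 has no formal charge, and B9 bears two hydrogens and no formal charge.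

This reaction's class has a card (a summary in numbers, counted over reactions of one class), which rests on 37 reactions of our own computing; each is, as drawn, a hydride shift from boron to carbon in the Lewis adduct of a borane and a carbonyl compound; these reactions all start from the adduct of an aldehyde whose formyl group stands on a saturated carbon, and borane or dimethylborane, and have their barrier counted from that adduct, not from the free reactants. At ωB97M-V/def2-TZVP//B3LYP-D3(BJ)/def2-SVP in the gas phase, all energies are electronic; a barrier counts from the minimum at the reactant end of the path. From 11.0 kcal/mol to 14.1 kcal/mol run the middle eight tenths of the card's barriers; the median of all is 13.3 kcal/mol. With each member left out in turn, the median of the others misses its barrier by 0.9 kcal/mol on the mean and comes within two kcal/mol for 86% of them. Left out in its turn, this reaction is given 13.3 kcal/mol. Calculated, this reaction's barrier is 14.0 kcal/mol. Among the card's barriers this one lies at the upper edge of the span that holds eight of ten, within 0.1 kcal/mol of that end. At 0.7 kcal/mol too low, the estimate's miss is smaller than the card's mean error of 0.9 kcal/mol. At the saddle point, H9-C7 measures 1.94 Å to 2.12 Å in eight of ten of the card's reactions, 2.08 Å by the card's estimate and 2.06 Å in the calculation; B9-H9 measures 1.24 Å to 1.26 Å in eight of ten of the card's reactions, 1.24 Å by the card's estimate and 1.24 Å in the calculation.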